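Formyl member: `C/[N+:5]([CH2-:9])=[CH:1]/C#N.C/[CH:2]=[CH:6]/C=O>>C[N:5]1[CH2:9][C@H:6](C=O)[C@@H:2](C)[C@@H:1]1C#N`. Nitro member: `C/[N+:5]([CH2-:9])=[CH:1]/C#N.C/[CH:2]=[CH:6]/[N+](=O)[O-]>>C[N:5]1[CH2:9][C@@H:6]([N+](=O)[O-])[C@H:2](C)[C@H:1]1C#N`. Taken from left to right as drawn, each of the two reactions is a 1,3-dipolar cycloaddition of an azomethine ylide to an alkene.

Same in the formyl member and the nitro member: the ylide on the left-hand side, with N5 drawn positive, C9 as a negative methylene end, and a double bond from N5 to C1, the carbon bearing the cyano group. Next to it stands an alkene with its double bond C2-C6 and a methyl group on C2. The right-hand side of each member is one molecule, a five-membered ring of one nitrogen and four carbons. Two bonds form in both reactions: C1-C2 and C9-C6. C2-C6 drops to a single bond, and the carbon-nitrogen double bond of the ylide is a single bond in the ring. No bond breaks as drawn, and the formal charges on N5 and C9 are gone.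

The one group that changes between the members stands on C6: a formyl group, joined through its carbon, in the formyl member; a nitro group, joined through its nitrogen, in the nitro member. On the left-hand side it sits directly on alkene carbon C6, an atom whose bonds change. On the right-hand side it sits on that same atom, now a ring carbon bonded to C9 and C2.

What is compared throughout is the electronic reaction energy in the gas phase; lower means more negative or less positive, and a lower member is named only where the two differ by more than 1.0 kcal/mol; one definition serves both members: right-hand side less left-hand side, taken between the separate, relaxed molecules of the two sides; at neither level is a structure relaxed again: reactants and products stand as optimised at B3LYP-D3(BJ)/def2-SVP.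

The formyl member has a reaction energy of -54.9 kcal/mol at M06-2X/def2-TZVP, the nitro member one of -58.2 kcal/mol; the difference comes to 3.3 kcal/mol, and the lower value belongs to the nitro member.

At ωB97M-V/def2-TZVP, -59.3 kcal/mol is computed as the reaction energy of the formyl member, -63.0 kcal/mol as that of the nitro member; the difference comes to 3.7 kcal/mol, and the lower value belongs to the nitro member.

On paper, the nitro member's reaction forwards and the formyl member's backwards add up to an exchange, whose energy is the nitro member's reaction energy less the formyl member's.

The shifts from M06-2X/def2-TZVP to ωB97M-V/def2-TZVP are -4.4 kcal/mol (the formyl member) and -4.8 kcal/mol (the nitro member); that takes the difference from -3.3 kcal/mol to -3.7 kcal/mol: a change of 0.4 kcal/mol.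

Within the class (603 counted pairs from 487 reactions), by size, reaction energies shift by 4.4 kcal/mol in the median and differences change by 0.3 kcal/mol; eight in ten differences change by no more than 0.7 kcal/mol; a lower member can be named at M06-2X/def2-TZVP in 473 pairs: at ωB97M-V/def2-TZVP the same member is lower in 445, the other in none, and the call is too close in 28; this pair was itself counted for the class.

In the case of one more pair from this class, take the difference as it stands at M06-2X/def2-TZVP and use that value at ωB97M-V/def2-TZVP: eight pairs out of ten stay within 0.7 kcal/mol; the ranking is kept in 445 of 473 ranked pairs; single reaction energies are shifted at least twice as much, 4.4 kcal/mol against 0.3 kcal/mol in the median; agreement between the two settings is counted; the accuracy of either level is a separate matter.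

The rule, applied to this pair, misses by 0.4 kcal/mol, within the 0.7 kcal/mol allowed; the ranking is the same both times: the nitro member lies lower at M06-2X/def2-TZVP and at ωB97M-V/def2-TZVP.

How often such an estimate holds was counted on some computed cases of the class; for further cases it may hold less often.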